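`C[C@@H:2]1[CH:4]=[C:3](c2ccccn2)[CH2:5][N:7]=[N:1]1`

The bonds that have to break are C2-N1 and C5-N7, and no bond has to be made between atoms that are not already joined: `C[C@@H:2]1[CH:4]=[C:3](c2ccccn2)[CH2:5][N:7]=[N:1]1>>C/[CH:2]=[CH:4]\[C:3](c1ccccn1)=[CH2:5].[N:7]#[N:1]`. As drawn, from left to right, this step is a retro-Diels-Alder loss of dinitrogen from a 3,6-dihydropyridazine to a diene. The reactant is a six-membered ring of four carbons and two adjacent nitrogens, running N1, C2, C4, C3, C5, N7, with one double bond between N7 and N1 and another between C4 and C3. C2 is a stereocentre and carries a methyl group and one hydrogen. C4 carries one hydrogen. C3 carries a pyridine ring, attached through the pyridine carbon next to the pyridine nitrogen. C5 is a methylene group. The two nitrogens leave as one molecule, and N7-N1 rises to a triple bond. In the carbon framework, C2-C4 rises to a double bond, C3-C5 rises to a double bond, and C4-C3 drops to a single bond. The diene is open-chain, with C2 and C5 at the ends of its four-carbon unit. As drawn, the methyl group and C3 stand cis across its C2-C4 double bond, and C2 is no longer a stereocentre. All barriers rest on electronic energies from B3LYP-D3(BJ)/def2-SVP; every barrier is taken from the reactant at its lowest located minimum; the geometries are those optimised in the gas phase, and a solvent model enters by single-point energies on them. This step's barrier is 14.8 kcal/mol in the gas phase and 16.7 kcal/mol in a conductor-like polarizable continuum model of acetonitrile; the shift with the change of medium is +1.9 kcal/mol. Across the 345 steps counted in this class, the same change of medium shifts the barrier by +1.9 kcal/mol in the median, and by +0.8 kcal/mol to +2.3 kcal/mol in eight of ten; this step, itself counted, lies within that span. For a further step that belongs to this class, its barrier in the gas phase plus 1.9 kcal/mol stands for the one in the conductor-like model of acetonitrile, plus or minus 1.1 kcal/mol (so far does the span reach from its median); what the margin covers is the shift's spread among the counted steps, not a model's error; at 1.1 kcal/mol the margin is over half of the median's 1.9 kcal/mol: the rule says which way the barrier shifts rather than how far. Put to this step, the rule gives 14.8 kcal/mol plus 1.9 kcal/mol, or 16.7 kcal/mol: to the tenth the barrier computed in the conductor-like model of acetonitrile; the barrier in the gas phase, left as it is, lies 1.9 kcal/mol from the value computed in the conductor-like model of acetonitrile.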